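`C[C:2](O)(/[N:3]=[CH:8]\N)[OH:6]`

C2 carries a methyl group and two hydroxyl groups, one of them the O6 hydroxyl, and its fourth bond goes to N3. N3 has no hydrogen of its own and is double-bonded to C8, and C8 bears one hydrogen and an amino group. The step as drawn is `C[C:2](O)(/[N:3]=[CH:8]\N)[OH:6]>>C/[C:2](O)=[N:3]\[CH:8](N)[OH:6]`. What is called its class here: steps of two public data sets, computed anew, whose bonds form, break and change in order between the same elements and in the same pattern as this one's.

The chain of C2, N3 and C8 stays in one piece from start to end. C2 and C8 are one nitrogen apart, so a group leaving one carbon for the other has to pass across N3. The group that makes this trip is the O6 hydroxyl, and it takes its own hydrogen along. C2-O6 breaks and C8-O6 forms. Along the same chain, C8-N3 drops to a single bond and C2-N3 rises to a double bond. At the saddle point C2, N3, C8 and O6 form a ring of four atoms. The methyl group on C2 and the amino group on C8 stand beside the reacting atoms, and their bonds stay as drawn. The second hydroxyl group on C2 and the hydrogen on C8 also stay where they are. What is new in `C/[C:2](O)=[N:3]\[CH:8](N)[OH:6]` is the double bond from C2 to N3, with one hydroxyl group left on C2, and a carbon at C8 that holds the O6 hydroxyl and the amino group side by side.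

Geometries from B3LYP-D3(BJ)/def2-SVP; on them electronic energies in the gas phase, barriers from the minimum at the reactant end of the path. 57.4 kcal/mol at B3LYP/def2-SVP, 57.1 kcal/mol at B3LYP-D3(BJ)/def2-SVP: this step's barrier moves by -0.3 kcal/mol between the two. For that change the class's median is -0.7 kcal/mol over 72 steps computed alike; eight of ten lie between -1.3 kcal/mol and -0.2 kcal/mol; this step lies inside that span. Add the class's median to a barrier at B3LYP/def2-SVP: in eight of ten or more of these steps the sum lay within 0.6 kcal/mol of the barrier at B3LYP-D3(BJ)/def2-SVP; on a next step of the class allow for as much. For this step too the sum came within the allowance: 56.7 kcal/mol, 0.4 kcal/mol from its barrier at B3LYP-D3(BJ)/def2-SVP; without the median added the miss is 0.3 kcal/mol; this step is one of the 72 steps counted.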